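A: On the left stands `CS[C:6](=[S:5])[O:7][CH2:1][CH2:2]c1ccc(C(C)=O)cc1`. C6 carries a methylthio group, a double bond to S5 and a single bond to O7. O7 is bonded to the methylene carbon C1, and C1 is joined to C2, which bears H2 and a benzene ring with an acetyl group in the para position.

B: And the whole step?

A: Drawn in full, it is `CS[C:6](=[S:5])[O:7][CH2:1][CH2:2]c1ccc(C(C)=O)cc1>>CS[C:6]([SH:5])=[O:7].CC(=O)c1ccc([CH:2]=[CH2:1])cc1`. H2-S5 forms, H2-C2 breaks and C1-O7 breaks. C2-C1 rises to a double bond, O7-C6 rises to a double bond and C6-S5 drops to a single bond. At the transition state the reacting atoms form a ring of six atoms.

A: The step drawn here, read from left to right, is a Chugaev elimination.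

B: What would one expect from the structures alone?

A: The forecaster pictured one concerted hydrogen transfer through that ring. The forecaster expected the acetyl group to make H2 more acidic and to stabilise partial negative charge at C2. The forecaster reasoned that the ring would also begin to conjugate with the forming double bond. The forecaster concluded that both effects should lower the barrier against a plain alkyl analogue.

B: And the energy of the whole step?

A: The forecaster argued that a weak carbon-sulfur double bond would give way to a strong carbon-oxygen double bond and that this exchange would pay for the bonds lost. The forecaster expected conjugation of the new vinyl group with the ring to add stabilisation. The forecaster judged that the products would lie below the reactant in electronic energy.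

B: Which energy do we quote for the climb?

A: Unless something else is named, an energy here is an electronic energy at ωB97M-V/def2-TZVP on geometries from B3LYP-D3(BJ)/def2-SVP in the gas phase and a barrier is counted from the reactant at its lowest located minimum. The calculation places the saddle point at a 43.4 kcal/mol barrier above the reactant at its lowest located minimum, in electronic energy at ωB97M-V/def2-TZVP//B3LYP-D3(BJ)/def2-SVP in the gas phase. The blind forecast of 36.0 kcal/mol for the barrier in electronic energy above the reactant at its lowest located minimum at ωB97M-V/def2-TZVP//B3LYP-D3(BJ)/def2-SVP in the gas phase was 7.4 kcal/mol too low.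

B: Can the count start anywhere else?

A: The minimum at the reactant end of the path is a starting point of its own, and from it the path shows a 43.4 kcal/mol barrier above the minimum at the reactant end of the path, in electronic energy at ωB97M-V/def2-TZVP//B3LYP-D3(BJ)/def2-SVP in the gas phase.

B: And other levels on the same geometries?

A: The barrier in electronic energy above the reactant at its lowest located minimum in the gas phase, always with the saddle point and the minima on both sides as optimised at B3LYP-D3(BJ)/def2-SVP, comes to 37.5 kcal/mol at B3LYP-D3(BJ)/def2-SVP, 38.6 kcal/mol at B3LYP-D3(BJ)/6-31G(d), 45.0 kcal/mol at M06-2X/def2-TZVP and 43.4 kcal/mol at ωB97M-V/def2-TZVP.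

B: Step by step, what does each change of level do?

A: From B3LYP-D3(BJ)/def2-SVP to B3LYP-D3(BJ)/6-31G(d)//B3LYP-D3(BJ)/def2-SVP the barrier, counted from the reactant at its lowest located minimum, rises by 1.1 kcal/mol; both barriers are in electronic energy in the gas phase. Next, from B3LYP-D3(BJ)/def2-SVP to M06-2X/def2-TZVP//B3LYP-D3(BJ)/def2-SVP the barrier, counted from the reactant at its lowest located minimum, rises by 7.5 kcal/mol; both barriers are in electronic energy in the gas phase.

B: Where does the step lead?

A: The path ends with a reaction energy that comes to 5.1 kcal/mol between the minima at the two ends of the path, in electronic energy at ωB97M-V/def2-TZVP//B3LYP-D3(BJ)/def2-SVP in the gas phase. Its two ends also show a reaction energy that comes to 3.6 kcal/mol between the minima at the two ends of the path, in electronic energy at B3LYP-D3(BJ)/def2-SVP in the gas phase. Separation gives a reaction energy that comes to 11.1 kcal/mol between the separate, relaxed molecules of the two sides, in electronic energy at ωB97M-V/def2-TZVP//B3LYP-D3(BJ)/def2-SVP in the gas phase. The blind forecast of -4.0 kcal/mol for the reaction energy in electronic energy between the separate, relaxed molecules of the two sides at ωB97M-V/def2-TZVP//B3LYP-D3(BJ)/def2-SVP in the gas phase was 15.1 kcal/mol too low.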